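`Oc1n[c:8]([NH2:5])[n:4][nH]1`

An amino group sits on C8, and N4, a ring nitrogen that carries no hydrogen, stands next to it in the reaction as drawn, `Oc1n[c:8]([NH2:5])[n:4][nH]1>>O[c+]1[n-][c+:8]([NH-:5])[nH:4][nH]1`. The steps of one class all share one pattern of changing bonds between the same elements; in this step a hydrogen-nitrogen bond forms and a hydrogen-nitrogen bond breaks; the members are steps that start from one molecule, taken from two public data sets and computed anew. For the class it counts which bonds change and which of them share an atom, nothing else in the molecule; no member has more than 10 non-hydrogen atoms.

What is the reactant? It is `Oc1n[c:8]([NH2:5])[n:4][nH]1`, a triazole: a five-membered ring of two carbons and three nitrogens, with the amino group on C8 and a hydroxy group on the other ring carbon. C8 is bonded to N4 and to a second ring nitrogen that carries no hydrogen. The third ring nitrogen carries one hydrogen and is bonded to N4.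

Which atoms react? The amino nitrogen N5 bears two hydrogens, and one of them is H5. N5-H5 breaks and N4-H5 forms. N4 and N5 are both bonded to C8, which stands between them. At the saddle point the reacting atoms H5, N4, C8 and N5 form a ring of four atoms.

What is new in the product? It is `O[c+]1[n-][c+:8]([NH-:5])[nH:4][nH]1`. N4 now bears the former H5, and N5 bears a single hydrogen and a negative formal charge. As drawn, C8 and the hydroxy-bearing carbon each have a positive formal charge, and the ring nitrogen between them has a negative one.

In this class one molecule passes through the saddle point; its barriers here are measured from the minimum at the reactant end of the path, at B3LYP-D3(BJ)/def2-SVP, on that level's own geometries and harmonic frequencies, the gas ideal at 1 atm, 298.15 K. A free energy of activation holds more than the electronic barrier: the changes in zero-point energy and thermal enthalpy, and the entropy change times minus the temperature. In electronic energy the barrier is 63.8 kcal/mol, in free energy 60.5 kcal/mol: this step's correction comes to -3.3 kcal/mol. -3.3 kcal/mol is the median correction over 60 of the class's steps, and -4.0 kcal/mol to -2.1 kcal/mol holds four in five of them; the step told here lies inside that range. The rule to carry over: electronic barrier less 3.3 kcal/mol gives the barrier in free energy, within 1.2 kcal/mol for at least four in five counted steps. On this step the rule predicts 60.5 kcal/mol, the calculation finds 60.5 kcal/mol, 0.0 kcal/mol away, inside the margin.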